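In `C[C:9]1=[CH:2][CH2:3][O:4][S@:1](=O)[CH2:8]1>>C[C:9]([CH:2]=[CH2:3])=[CH2:8].O=[S:1]=[O:4]` you can read the groups off at once: a methyl group on C9, a doubly bonded oxygen on S1, and methylene groups at C3 and C8.

The step drawn here, read from left to right, is a retro-hetero-Diels-Alder loss of sulfur dioxide from a sultine to a diene.

What stands on the left? One molecule, the sultine, a six-membered ring that runs C9, C2, C3, O4, S1, C8, with its carbon-carbon double bond between C9 and C2. And on the right? Two molecules: the open-chain diene `[CH2:3]=[CH:2][C:9](=[CH2:8])C` and sulfur dioxide, `O=[S:1]=[O:4]`. Which bonds are gone? C8-S1 and C3-O4 break, and the ring opens at both. Which bonds are new on the product side? C8-C9 and C2-C3 each rise to a double bond, O4-S1 rises to a double bond too, and C9-C2 drops to a single bond. The methylene carbons C3 and C8 become the two ends of the diene.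

The comparison is of electronic energies in the gas phase; both levels are run on one set of geometries, from B3LYP-D3(BJ)/def2-SVP; a reaction energy is the difference between the separate, relaxed molecules of the two sides.

This step's reaction energy is 9.4 kcal/mol at B3LYP/def2-SVP and 15.4 kcal/mol at B3LYP-D3(BJ)/def2-SVP: the reaction energy shifts by +6.0 kcal/mol.

Over 326 counted steps of this class, shifts run from +6.0 kcal/mol to +8.9 kcal/mol in eight cases of ten, with a median of +7.7 kcal/mol; among those counted, this step lies at the lower end of that span.

For a further step of this class, its reaction energy at B3LYP/def2-SVP plus 7.7 kcal/mol stands for the one at B3LYP-D3(BJ)/def2-SVP, usually to within 1.7 kcal/mol, as far as that span reaches from the median; it is the shift's spread that the margin measures: how near either level comes to the true value is another matter.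

On this step: 9.4 kcal/mol plus 7.7 kcal/mol gives 17.1 kcal/mol, against 15.4 kcal/mol at B3LYP-D3(BJ)/def2-SVP, a gap of 1.7 kcal/mol, inside the margin.

How often such an estimate holds was counted on some computed cases of the class; for further cases it may hold less often.

Oxidised sulfur needs a larger basis than def2-SVP. With the geometries unchanged, a better level, ωB97M-V/def2-TZVP, gives this step a reaction energy of +9.5 kcal/mol.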